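Bonds to account for in `[CH:2]#[N+:6][S-:3].CS(=O)(=O)[C:9]#[N:7]>>CS(=O)(=O)[c:9]1[s:3][n:6][cH:2][n:7]1`: C2-N7 forms, S3-C9 forms, C2-N6 and N7-C9 stay on as ring bonds, and nothing breaks outright.

As drawn, from left to right, this step is a 1,3-dipolar cycloaddition of a nitrile sulfide to a nitrile.

Labels get swapped easily, so go through them slowly. The nitrile sulfide is `[CH:2]#[N+:6][S-:3]`. C2 carries one hydrogen and is triple-bonded to N6, N6 has the formal plus charge, and S3, at the other end of the chain, has the formal minus charge. Neither N6 nor S3 carries any further group.

The nitrile is `CS(=O)(=O)[C:9]#[N:7]`, methanesulfonyl cyanide. C9 is triple-bonded to N7, and N7 is a terminal atom with nothing else on it. C9 is bonded directly to a sulfonyl sulfur, and that sulfur holds two oxygens and a methyl group. Careful here: this sulfur has no label and is a different atom from S3. The drawn system has two sulfurs, and only S3 ends up in the ring.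

Now the pairing as drawn. The carbon end of the nitrile sulfide meets the nitrogen of the nitrile, giving C2-N7. The sulfur end meets the carbon of the nitrile, giving S3-C9.

The product is `CS(=O)(=O)[c:9]1[s:3][n:6][cH:2][n:7]1`. Walk round it: C9 to S3, S3 to N6, N6 to C2, C2 to N7, N7 back to C9. The ring of the product is five-membered, with one sulfur, two nitrogens and two carbons. Drawn with alternating bonds, it has C2-N6 and N7-C9 as double bonds, where the two partners each had a triple bond. The formal charges on N6 and S3 are gone from the drawn product.

Substituents in one place, for later: C2 keeps its hydrogen, C9 keeps the methylsulfonyl group outside the ring, and S3, N6 and N7 carry nothing beyond their ring bonds.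

Energies are electronic, at B3LYP-D3(BJ)/def2-SVP in the gas phase, counted from the complex of the two partners; how far a bond has come means the share made of its change in Wiberg bond order between the path's two ends.

3.9 kcal/mol up to the saddle point, -57.4 kcal/mol from end to end of the path.

The saddle point in numbers: C2-N7 2.33 Å (bond order 0.19) and S3-C9 2.47 Å (bond order 0.29).

On the mean the two forming bonds have come 17% of their way at the saddle point; the 58 steps of its class computed alike show a median of 20%, eight of ten between 17% and 22%: this step lies at the lower edge of that span, within a point of its end.

Cut in two at their median reaction energy, -51.9 kcal/mol, these steps part so: the more downhill half has its saddle points at a median of 18%, the other half at 21%: in this class the bonds have come less far at the saddle points of the more downhill steps; this step is of the more downhill half.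

Beside two other classes computed alike, from the most downhill on, each with its median reaction energy and the median of how far the bonds have come at its saddle points: this step's class, 58 steps: -51.9 kcal/mol, 20%; a 1,3-dipolar cycloaddition of a sulfine (a thiocarbonyl oxide) to an alkene, 498 steps: -32.0 kcal/mol, 37%; a 1,5-shift of a silyl group between the two oxygens of a silyl enol ether of a 1,3-dicarbonyl compound, 31 steps: +0.7 kcal/mol, 50%.

Eight of ten or more of the steps of this step's class keep within 3 points of its median; allow for as much on a next step of the class; less far the more downhill that next step is. At the more reliable ωB97M-V/def2-TZVP the median reaction energy for the 1,3-dipolar cycloaddition of a sulfine to an alkene would be about -28 kcal/mol in place of -32.0 kcal/mol.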